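`[CH:6]#[N+:2][S-:3].C[C:9](C)=[CH:7]c1ccccc1`

Student: What has to happen for these two molecules to become one ring, and how high is the barrier on the way?

Tutor: The bonds to make are C6-C7 and S3-C9, and you can read them off the labelled reaction: `[CH:6]#[N+:2][S-:3].C[C:9](C)=[CH:7]c1ccccc1>>C[C:9]1(C)[S:3][N:2]=[CH:6][C@@H:7]1c1ccccc1`. Two bonds form, and the drawing marks none as broken outright. Start on the left. In `[CH:6]#[N+:2][S-:3]`, C6 carries one hydrogen and a triple bond to N2, and N2 is joined to S3. N2 bears a formal positive charge and S3 a formal negative charge. In `C[C:9](C)=[CH:7]c1ccccc1`, a double bond joins C7 and C9. C7 carries one hydrogen and the phenyl ring, and C9 carries two methyl groups.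

Now go to the right. The drawn product, `C[C:9]1(C)[S:3][N:2]=[CH:6][C@@H:7]1c1ccccc1`, holds a five-membered ring. In that ring, S3 stands between N2 and C9. C6 is joined to N2 by a double bond, and C7 stands between C6 and C9 and keeps its phenyl ring. The formal charges are gone. So C6-N2 drops to a double bond and C7-C9 drops to a single bond.

As drawn, from left to right, this step is a 1,3-dipolar cycloaddition of a nitrile sulfide to an alkene.

That much can be read from the drawing. The height of the barrier takes a calculation, so let us walk along its path. Here, what follows is electronic energy at B3LYP-D3(BJ)/def2-SVP in the gas phase wherever nothing else is named, with each barrier counted from the complex of the two partners. Likewise, by bond order is meant the Wiberg bond order in the IAO basis. The path has a single stage.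

Where on that path does the transition state lie? The transition state lies at 27% of the stretch of the path in which the bonds change.

Look now at the atoms C6 and C7, and at S3 and C9: 26% into the stretch of the path in which the bonds change, the electronic energy at B3LYP-D3(BJ)/def2-SVP in the gas phase stands at 13.2 kcal/mol above the complex of the two partners; C6-C7 is 2.22 Å long (bond order 0.28), S3-C9 is 2.88 Å long (0.20).

How far have the bond changes come at the transition state? Judged by how far the bond changes have come at the transition state, 27% on average (under 40% early, over 60% late), the transition state is early; the per cent of the stretch says where it lies on the way, which is another measure.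

That brings us to the second half of your question. How high is the barrier? The calculation gives a barrier in electronic energy above the complex of the two partners at B3LYP-D3(BJ)/def2-SVP in the gas phase that comes to 13.2 kcal/mol. Beside it stands a barrier in electronic energy above the complex of the two partners at ωB97M-V/def2-TZVP//B3LYP-D3(BJ)/def2-SVP in the gas phase that comes to 15.9 kcal/mol.

Now look again at C6-C7 and S3-C9: 75% into the stretch of the path in which the bonds change, the electronic energy at B3LYP-D3(BJ)/def2-SVP in the gas phase stands at 13.3 kcal/mol below the complex of the two partners; C6-C7 is 1.57 Å long (bond order 0.92), S3-C9 is 2.44 Å long (0.71).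

At 75% of that stretch the path is not yet at its end: the energy there lies 23.0 kcal/mol above the minimum at the product end of the path. The step comes with a -36.3 kcal/mol reaction energy in electronic energy between the minima at the two ends of the path at B3LYP-D3(BJ)/def2-SVP in the gas phase. On the same geometries the more reliable ωB97M-V/def2-TZVP gives this step a reaction energy of -46.0 kcal/mol.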